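The bonds to be made and broken in this step are read off the labelled atoms of `C[c:5]1[c:1](N)[n:8]o[c:7]1O>>C[C:5]1=[C:1](N)[N:8]2O[C:7]21O`. This step is classed by the bonds that change in it: a carbon-nitrogen bond forms, an aromatic carbon-carbon bond becomes a double bond, an aromatic carbon-carbon bond becomes a single bond, an aromatic carbon-nitrogen bond becomes a single bond, an aromatic carbon-oxygen bond becomes a single bond and an aromatic nitrogen-oxygen bond becomes a single bond; the other members are steps that start from one molecule, taken from two public data sets and computed anew, that share this pattern. In the steps of one class the same bonds change and the same ones share an atom; the members have at most 10 non-hydrogen atoms. The reactant is an isoxazole, a five-membered aromatic ring that runs through C1, N8, the ring oxygen, C7 and C5. C1 carries an amino group, C5 a methyl group and C7 a hydroxy group, while N8 and the ring oxygen carry no substituent. Both structures are neutral as drawn. C7 and N8 are not neighbours in the reactant: the ring oxygen stands between them, and on the other way round the ring lie C5 and C1. C7-N8 forms across the ring. C7-C5 drops to a single bond, C1-N8 drops to a single bond, and C1-C5 rises to a double bond. The product is a bicycle of five ring atoms, in which the new C7-N8 bond is the shared edge of a three-membered ring with the ring oxygen and a four-membered ring with C5 and C1. C7 bears the hydroxy group and single bonds to N8, C5 and the ring oxygen, and N8 bears single bonds to C7, C1 and the ring oxygen. The amino group stands on C1 and the methyl group on C5, at the two ends of the new double bond. Geometries from B3LYP-D3(BJ)/def2-SVP; on them electronic energies in the gas phase, barriers from the minimum at the reactant end of the path. The barrier of this step: 77.1 kcal/mol at B3LYP/def2-SVP; 77.9 kcal/mol at B3LYP-D3(BJ)/def2-SVP; the move, +0.8 kcal/mol. That move has a median of +0.4 kcal/mol in its class (33 steps computed alike) and runs from 0.0 kcal/mol to +0.7 kcal/mol in eight of ten: this step lies over the upper end of that span. In the median the class hardly moves, by +0.4 kcal/mol: what matters is the allowance; the barrier at B3LYP-D3(BJ)/def2-SVP of a next step computed alike is estimated by its barrier at B3LYP/def2-SVP with the class's median added, give or take 0.4 kcal/mol: eight of ten or more of the counted steps lay inside. Left as it stands, this step's 77.1 kcal/mol at B3LYP/def2-SVP lies 0.8 kcal/mol from its barrier at B3LYP-D3(BJ)/def2-SVP; the class's median added gives a sum of 77.5 kcal/mol, 0.4 kcal/mol away: within the allowance; that allowance is the span's longer side from the median: a step can lie beyond the end nearer the median and within the allowance. This step is itself among the 33 steps counted.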